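`CC(=O)[C:1]#[N+:7][O-:5].C[C:8]#[C:2]C1CCC1`

Three groups flank the reacting atoms: an acetyl group on C1, a methyl group on C8 and a cyclobutyl group on C2. The step as drawn is `CC(=O)[C:1]#[N+:7][O-:5].C[C:8]#[C:2]C1CCC1>>CC(=O)[c:1]1[n:7][o:5][c:2](C2CCC2)[c:8]1C`.

The step drawn here, read from left to right, is a 1,3-dipolar cycloaddition of a nitrile oxide to an alkyne.

The left side holds two molecules. In `CC(=O)[C:1]#[N+:7][O-:5]`, C1 is triply bonded to N7, which bears a formal positive charge, and O5, singly bonded to N7, bears a formal negative charge. The carbonyl carbon of the acetyl group is joined directly to C1, which carries no hydrogen. The partner, `C[C:8]#[C:2]C1CCC1`, is an internal alkyne with its triple bond between C8 and C2; neither of these atoms carries hydrogen, and the two ends bear different groups. The right side holds one molecule, `CC(=O)[c:1]1[n:7][o:5][c:2](C2CCC2)[c:8]1C`, an isoxazole. Two new bonds appear in it: C1-C8 forms between the carbon end of the dipole and the methyl-bearing alkyne carbon, and O5-C2 forms between the oxygen end and the cyclobutyl-bearing alkyne carbon. Unlike alkyne ends allow two pairings to be drawn, and this product is the one with the acetyl and methyl groups on adjacent ring atoms and the cyclobutyl group on the ring carbon bonded to O5. The new ring has five atoms: C1, N7, O5, C2 and C8. In a Kekulé form of that ring, C1-N7 drops to a double bond, and C8-C2 drops to a double bond as well. The product is drawn with no formal charges.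

A reaction energy here is the product side's energy less the reactant side's, taken between the separate, relaxed molecules of the two sides; everything here is at B3LYP-D3(BJ)/def2-SVP in the gas phase, the geometries and harmonic frequencies too; throughout this class two molecules become one. The electronic reaction energy of this step, -84.3 kcal/mol, becomes -79.7 kcal/mol with zero-point energy: the correction amounts to +4.6 kcal/mol. The correction is a change in zero-point energy, the energy that every vibration keeps even at absolute zero: two molecules end as one, so free motion has turned into further vibrations, and the product side holds more zero-point energy. Over all 22,029 computed steps in which two molecules become one, whatever their class, none larger than 28 non-hydrogen atoms, around a median of +4.5 kcal/mol, four in five of the corrections lie from +3.4 kcal/mol to +5.6 kcal/mol; where no class is known, add 4.5 kcal/mol to the electronic reaction energy and keep a margin of 1.1 kcal/mol. That margin comes from the classes counted, most of them cycloadditions, and holds less often outside them. Among 231 counted steps of this class the median correction is +4.7 kcal/mol; +3.9 kcal/mol to +5.1 kcal/mol holds four in five; the step told here stands inside that range. The finer rule puts the reaction energy with zero-point energy of a further step of the class at its electronic reaction energy plus 4.7 kcal/mol, margin 0.8 kcal/mol, as far as that range reaches from the median; the margins told here describe the correction's spread, not the reaction energy's accuracy. This step by the coarser rule: -79.8 kcal/mol, against -79.7 kcal/mol from the calculation, a gap of 0.1 kcal/mol, inside that rule's margin of 1.1 kcal/mol. By the class's rule the estimate is -84.3 kcal/mol plus 4.7 kcal/mol, or -79.6 kcal/mol: a gap of 0.1 kcal/mol to the computed -79.7 kcal/mol, inside that rule's margin of 0.8 kcal/mol; on this step neither rule is the closer.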